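For the step `c1c(-c2nc3c(cc(C)c(c3)C)nc2[CH:2]=[O:9])cccc1.C1C2=NN([C:5]N2CC1)c1c(cc(cc1C)C)C.CO>>c12cc(C)c(cc2nc(c([C@H:2]([c:5]2[n+](-c3c(C)cc(cc3C)C)nc3n2CCC3)[O-:9])n1)-c1ccccc1)C.CO`, which bonds change, what does the transition state look like, and how large is the barrier?

In the substrate, C2 is the carbon of the aldehyde group. It carries one hydrogen and O9, and it is joined to a ring carbon that stands between a ring nitrogen and the carbon bearing the phenyl group. In the mesityltriazolylidene, C5 sits in a five-membered ring between two nitrogens and carries no hydrogen. One of these nitrogens bears the mesityl group; the other is shared with a second five-membered ring. The methanol is drawn unchanged on both sides.

The change drawn is an addition of an N-heterocyclic carbene to an aldehyde, with methanol beside the oxygen.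

The drawn structures give the changes at the reacting atoms. C2-C5 forms, and C2-O9 becomes single. In the product, O9 is drawn with a negative charge and the nitrogen bearing the mesityl group with a positive one.

GFN2-xTB yielded the Wiberg bond orders. What are the length and the bond order of the new bond at the saddle point, and what is the bond order of the carbon-oxygen bond there? The calculation gives C2-C5 measuring 2.11 Å at the transition state, with a C2-C5 bond order of 0.35. The same structure has a C2-O9 bond order of 1.61. Next comes a C2-C5 distance of 1.54 Å in the path's last minimum.

How high is the barrier, and what is the energy balance of the step? For the energies, gas-phase electronic energy is meant, measured from the starting minimum; in that minimum the molecules lie together as a single complex. The source of energies and coordinates is a neural network potential, OrbMol v2. The potential imitates ωB97M-V/def2-TZVPD. A small network trained on similar steps at the potential's target DFT level corrected each electronic energy. The calculation puts the step at a barrier that comes to 2.4 kcal/mol. Its balance is a -9.8 kcal/mol reaction energy, between the path's two minima, where the products stay together as one complex. One arrangement and conformer of the partners was followed, and a lower one may exist. Not drawn is a hydrogen bond at all three points, from a hydroxyl hydrogen of the methanol to O9. One barrier of the step, forward or back, lies near the error of the method.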